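`C/[N+:4]([CH2-:2])=[CH:7]\C#N.C[C:8](C=O)=[CH2:3]`

C7-C8 and C2-C3 are the new bonds, and C8-C3 and N4-C7 drop to single bonds, in the reaction `C/[N+:4]([CH2-:2])=[CH:7]\C#N.C[C:8](C=O)=[CH2:3]>>C[N:4]1[CH2:2][CH2:3][C@@:8](C)(C=O)[C@@H:7]1C#N`.

The step drawn here, read from left to right, is a 1,3-dipolar cycloaddition of an azomethine ylide to an alkene.

What does the ylide bring? Its three reacting atoms are C2, N4 and C7. N4 carries the formal positive charge, a methyl group and a double bond to C7. C2 is a methylene end with the formal negative charge, joined to N4 by a single bond. C7 carries one hydrogen and the cyano group.

What does the alkene bring? Its double bond runs between C3 and C8. C3 is a methylene end with two hydrogens. C8 has no hydrogen: it carries a methyl group and a formyl group.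

Which atom meets which? The methylene end of the ylide meets the methylene end of the alkene, and C2-C3 is the new bond between them. At the other end of each molecule, C7 meets C8, and C7-C8 is the new bond between the two substituted carbons.

What is new in the product? The two new bonds close a five-membered ring of N4, C2, C3, C8 and C7, and the formal charges are gone. N4 is a neutral ring nitrogen that keeps its methyl group. C2 and C3 are ring methylene groups. C8 is a quaternary ring carbon with its methyl and formyl groups, and C7 a ring carbon with its hydrogen and cyano group. Both C7 and C8 are stereocentres as drawn.

Both barriers are electronic energies in the gas phase, counted from the complex of the two partners, on geometries from B3LYP-D3(BJ)/def2-SVP. A complex of the two molecules lies 7.1 kcal/mol below them at M06-2X/def2-TZVP, and the saddle point 1.3 kcal/mol below them: counted from the separated molecules the barrier would be negative, so the barriers here count from the complex.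

From M06-2X/def2-TZVP to ωB97M-V/def2-TZVP this step's barrier goes from 5.8 kcal/mol to 5.4 kcal/mol: by -0.4 kcal/mol. Of its class 308 steps are computed alike: for them that move has a median of -0.3 kcal/mol, and eight of ten lie between -0.6 kcal/mol and +0.2 kcal/mol: this step lies inside that span. Between M06-2X/def2-TZVP and ωB97M-V/def2-TZVP the class's median move is small, -0.3 kcal/mol: on a next step of this class computed alike it is the allowance that counts: 0.5 kcal/mol around the barrier at M06-2X/def2-TZVP with the median added, as in eight of ten or more of these steps. For this step the sum is 5.5 kcal/mol and the barrier at ωB97M-V/def2-TZVP 5.4 kcal/mol: 0.1 kcal/mol apart, within the allowance; with nothing added the two barriers lie 0.4 kcal/mol apart; this step is one of the 308 steps counted.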